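The molecule joins a fused pair of aromatic rings to a pyrrole ring through a single bond between two ring carbons: `COc1ccc(-c2n3c(C)nnc3[c:1]([C:6]#N)[c:3](-[c:7]3[cH:4]cc[n:10]3[CH3:8])[cH:2]2)cc1OC`. A neural network potential, OrbMol v2, supplied both geometries and energies. The fused pair consists of a six-membered ring and a five-membered triazole ring, which share one carbon-nitrogen edge. The shared nitrogen is bonded to a ring carbon that carries a phenyl ring with two adjacent methoxy groups, and the triazole carries a methyl group on its carbon next to the same nitrogen. C3 belongs to the six-membered ring and stands between C1 and C2, while C7 is the pyrrole carbon bonded to the ring nitrogen N10. No bond forms or breaks: this is a rotation about the bond between two aromatic rings, by way of the flat form. The pyrrole ring turns as a unit on the axle C7-C3, and the fused pair is its partner in the motion. Around C7-C3, N10 bears a methyl group, C4 bears a hydrogen, C1 bears a cyano group and C2 bears a hydrogen. Four neighbours therefore flank the axle, two on each ring, and the drawing leaves several matters open. Which pyrrole edge passes which edge of the fused pair? How far must the rings turn from their resting twist? Which contacts become tightest on each edge at the crossing? Do the angle at C7 and the axle itself give way? What does the passage cost, and do its two ends lie level?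

At the top of the barrier N10 faces C2 and C4 faces C1. The twist of one ring against the other is about 45° in the starting form, 1° at the top of the barrier and about 45° in the final form. The torsion N10-C7-C3-C1 measures 179° at the top of the barrier. The potential was trained to reproduce ωB97M-V/def2-TZVPD results. On the edge where N10 faces C2, the closest contact at the top of the barrier is H8···H2 at 2.00 Å, and at the top of the barrier, where C4 meets C1, H4···C6 is down to 2.30 Å. The angle N10-C7-C3 is 123° in the starting form, 126° at the top of the barrier and 123° in the final form. C7-C3 reads 1.47 Å at the top of the barrier, against 1.46 Å in the starting form and 1.46 Å in the final form.

The energies complete the account of the motion. Read electronic energy, gas phase, counted from the first minimum. The passage costs a 5.4 kcal/mol barrier. Only one starting conformer was followed. End minus start comes to 0.1 kcal/mol, and the two count as level. A second flat form, N10 beside C1, was left out.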